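In `C[C:3]#[N+:1][S-:4].CO[C@@H](C)[CH:2]=[O:5]>>CO[C@@H](C)[C@@H:2]1[C:3](C)=[N:1][S:4][O:5]1`, a methyl group sits on C3 of the nitrile sulfide, and C2 of the aldehyde is the carbonyl carbon, with a neighbouring carbon that bears a methoxy group and a methyl group.

The step drawn here, read from left to right, is a 1,3-dipolar cycloaddition of a nitrile sulfide to a carbonyl group.

This way round is one of two ways in which these two partners could add; calculation alone does not settle which way such partners take in an experiment.

The nitrile sulfide is a chain of three reacting atoms, C3, N1 and S4, with a formal positive charge on N1 and a formal negative charge on S4. The aldehyde brings the C2-O5 double bond, and the carbon next to C2 is a stereocentre. The right side of the drawing is one molecule, with a five-membered ring of two carbons, one nitrogen, one oxygen and one sulfur. Two bonds are new on the product side: C3-C2 joins the carbon of the nitrile sulfide to the carbonyl carbon, and S4-O5 joins the sulfur to the carbonyl oxygen. No bond is gone outright. C2-O5 drops to a single bond, and C3-N1, drawn triple on the left, is drawn double on the right. The formal charges on N1 and S4 are absent from the product as drawn. The methoxy-bearing carbon hangs on the ring at C2, and C2 is drawn as a second stereocentre with its configuration given.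

The class is one in which two molecules become one; both reaction energies are differences between the separate, relaxed molecules of the two sides, product side less reactant side; a single level serves throughout, B3LYP-D3(BJ)/def2-SVP in the gas phase, for geometries and harmonic frequencies too; 298.15 K, every species an ideal gas at 1 atm.

The electronic reaction energy of this step, -18.2 kcal/mol, becomes -1.9 kcal/mol in free energy: the correction amounts to +16.3 kcal/mol.

+13.8 kcal/mol is the entropy term by itself: two freely moving molecules have become one, which trades translation and rotation for vibration; the rest of the correction, +2.5 kcal/mol, is zero-point energy and thermal enthalpy.

Class aside, over 22,021 computed steps in which two molecules become one, none larger than 28 non-hydrogen atoms, the median of the corrections is +18.1 kcal/mol and four in five fall between +16.1 kcal/mol and +19.7 kcal/mol; a step of an unknown class can go by this: add 18.1 kcal/mol to its electronic reaction energy, give or take 2.0 kcal/mol. That margin comes from the classes counted, most of them cycloadditions, and does not hold for every class: many steps that join two molecules add only about 15 kcal/mol.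

+17.1 kcal/mol is the median correction of 63 counted steps of this one class; four in five of them lie from +15.7 kcal/mol to +18.1 kcal/mol; the step told here stands inside that range.

With the class known, add 17.1 kcal/mol to a further step's electronic reaction energy to get the one in free energy, with a margin of 1.4 kcal/mol, that range's farthest reach from its median; what the margin covers is the correction's spread, not the error of a reaction energy.

Worked on this step, the rule by the count of molecules gives -0.1 kcal/mol; computed: -1.9 kcal/mol; 1.8 kcal/mol apart, inside the count's margin of 2.0 kcal/mol.

The class's rule yields -18.2 kcal/mol plus 17.1 kcal/mol, that is -1.1 kcal/mol, and leaves 0.8 kcal/mol to the computed -1.9 kcal/mol: inside the class's margin of 1.4 kcal/mol; the nearer estimate is the class's. With the geometries unchanged, a better level, ωB97M-V/def2-TZVP, gives this step an electronic reaction energy of -27.4 kcal/mol.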